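Read from the structures as drawn, `C[SiH:1](C)[C@H:3]1[CH:7]=[CH:4][CH:2]=[C:9]1C=O>>C[SiH:1](C)[C@@H:7]1[CH:3]=[C:9](C=O)[CH:2]=[CH:4]1`, the saturated ring carbon C3 carries the dimethylsilyl group and one hydrogen. Its neighbour C9 carries the formyl group, and its other neighbour C7 carries one hydrogen. The ring of the reactant has five carbon atoms. Its double bonds lie at C7-C4 and C2-C9. On the right the silicon sits on C7, the formyl group stays on C9, and the double bonds lie at C3-C9 and C4-C2. Si1-C3 breaks and Si1-C7 forms, while C3-C9 and C4-C2 rise to double bonds and C7-C4 and C2-C9 drop to single bonds.

As drawn, from left to right, this step is a [1,5]-sigmatropic shift of a silyl group around a cyclopentadiene ring.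

The forecaster reasoned that the carbonyl group in the reactant was conjugated in a line with the whole diene. It thought the product offered only cross-conjugation, which would conjugate less effectively. The reactant should therefore be the more stable side, and the step should end above its start. The forecaster argued that the long, polarisable silicon-carbon bond would suit this shift. The forecaster pictured the silicon shared between C3 and C7 in the transition state. It reasoned that the aldehyde would stabilise the negative charge developing on the ring, and that the barrier should sit low for that reason.

One saddle point can be quoted as several numbers, all correct, so the terms come first. Unless something else is named, an energy here is an electronic energy at ωB97M-V/def2-TZVP on geometries from B3LYP-D3(BJ)/def2-SVP in the gas phase, and a barrier is counted from the reactant at its lowest located minimum. The calculation arrives at a barrier in electronic energy above the reactant at its lowest located minimum at ωB97M-V/def2-TZVP//B3LYP-D3(BJ)/def2-SVP in the gas phase that comes to 12.7 kcal/mol. As for the height of the climb, the blind forecast of 13.0 kcal/mol for the barrier in electronic energy above the reactant at its lowest located minimum at ωB97M-V/def2-TZVP//B3LYP-D3(BJ)/def2-SVP in the gas phase came out 0.3 kcal/mol too high, which counts as a hit.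

The geometries can stay fixed while the energy method changes, and that is the next thing to vary. On the geometries optimised at B3LYP-D3(BJ)/def2-SVP, the saddle point's and those of the minima on both sides, the barrier in electronic energy above the reactant at its lowest located minimum in the gas phase comes to 15.4 kcal/mol at B3LYP-D3(BJ)/def2-SVP, 16.1 kcal/mol at B3LYP/6-31G(d), 12.5 kcal/mol at M06-2X/6-31G(d), 14.8 kcal/mol at ωB97X-D/def2-SVP and 12.7 kcal/mol at ωB97M-V/def2-TZVP. Each of these can be set against the value from the level that supplied the geometries. Going from B3LYP-D3(BJ)/def2-SVP to B3LYP/6-31G(d)//B3LYP-D3(BJ)/def2-SVP, in electronic energy in the gas phase, moves the barrier, counted from the reactant at its lowest located minimum, by 0.7 kcal/mol, which counts as about the same. Next, going from B3LYP-D3(BJ)/def2-SVP to ωB97X-D/def2-SVP//B3LYP-D3(BJ)/def2-SVP, in electronic energy in the gas phase, moves the barrier, counted from the reactant at its lowest located minimum, by 0.6 kcal/mol, which counts as about the same. Going from B3LYP-D3(BJ)/def2-SVP to M06-2X/6-31G(d)//B3LYP-D3(BJ)/def2-SVP, in electronic energy in the gas phase, lowers the barrier, counted from the reactant at its lowest located minimum, by 2.9 kcal/mol.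

Solvent enters last, through two continuum models for each of two media. In the first pair, going from the gas phase to a conductor-like polarizable continuum model of acetonitrile at B3LYP-D3(BJ)/def2-SVP, in electronic energy, lowers the barrier, counted from the reactant at its lowest located minimum, by 1.3 kcal/mol. Then going from the gas phase to the SMD (solvation model based on density) continuum model of acetonitrile at B3LYP-D3(BJ)/def2-SVP, in electronic energy, lowers the barrier, counted from the reactant at its lowest located minimum, by 1.4 kcal/mol. In the second pair, going from the gas phase to a conductor-like polarizable continuum model of toluene at B3LYP-D3(BJ)/def2-SVP, in electronic energy, moves the barrier, counted from the reactant at its lowest located minimum, by 0.7 kcal/mol, which counts as about the same, and going from the gas phase to the SMD (solvation model based on density) continuum model of toluene at B3LYP-D3(BJ)/def2-SVP, in electronic energy, moves the barrier, counted from the reactant at its lowest located minimum, by 0.7 kcal/mol, which counts as about the same.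

Where does the step lead? The step ends on a reaction energy of 2.9 kcal/mol in electronic energy between the minima at the two ends of the path at ωB97M-V/def2-TZVP//B3LYP-D3(BJ)/def2-SVP in the gas phase. The same path carries a reaction energy of 4.1 kcal/mol in electronic energy between the minima at the two ends of the path at B3LYP-D3(BJ)/def2-SVP in the gas phase. The step also has a reaction energy of 2.5 kcal/mol in electronic energy between the separate, relaxed molecules of the two sides at ωB97M-V/def2-TZVP//B3LYP-D3(BJ)/def2-SVP in the gas phase. The blind forecast of 2.0 kcal/mol for the reaction energy in electronic energy between the separate, relaxed molecules of the two sides at ωB97M-V/def2-TZVP//B3LYP-D3(BJ)/def2-SVP in the gas phase came out 0.5 kcal/mol too low, which counts as a hit.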